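`N#C[C:6]1=[C:2](C#N)[C@H:5]2[CH2:4][CH2:10][C@@H:8]1[CH:7]=[C:3]2C=O`

A: The bonds that have to break are C5-C4 and C8-C10, in this step: `N#C[C:6]1=[C:2](C#N)[C@H:5]2[CH2:4][CH2:10][C@@H:8]1[CH:7]=[C:3]2C=O>>N#C[c:6]1[c:2](C#N)[cH:5][c:3](C=O)[cH:7][cH:8]1.[CH2:4]=[CH2:10]`.

B: And which bonds have to be made?

A: Between atoms that start apart, none. C5 and C8 are the two bridgeheads, and C4 and C10 form the bridge that joins them. With both bonds gone, C10-C4 rises to a double bond, and the two carbons leave as `C=C`.

B: What stays behind?

A: The ring of six carbons: C5, C2, C6, C8, C7 and C3. It carries cyano groups on C2 and C6 and the aldehyde group on C3, and it comes out as `N#Cc1ccc(C=O)cc1C#N`.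

A: As drawn, from left to right, this step is a retro-Diels-Alder loss of an alkene from a bicyclooctadiene to an arene.

B: Where was the geometry found?

A: The saddle point and the minima on both sides were optimised at B3LYP-D3(BJ)/def2-SVP. Every other level we take is a single point on those geometries.

B: Then two questions are open. How high is the barrier to losing the bridge, and how far does that number differ from level to level?

A: Start with the convention. Unless something else is named, barriers are counted from the reactant at its lowest located minimum and given in electronic energy, in the gas phase, at B3LYP-D3(BJ)/def2-SVP. For the loss of the bridge, the calculation finds a barrier that comes to 30.8 kcal/mol above the reactant at its lowest located minimum, in electronic energy at B3LYP-D3(BJ)/def2-SVP in the gas phase.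

B: And the first single point?

A: That single point gives a barrier that comes to 31.9 kcal/mol above the reactant at its lowest located minimum, in electronic energy at B3LYP/6-31G(d)//B3LYP-D3(BJ)/def2-SVP in the gas phase.

B: Next, M06-2X/6-311+G(d,p) and M06-2X/def2-TZVP.

A: For the first of the pair, the step has a barrier that comes to 34.2 kcal/mol above the reactant at its lowest located minimum, in electronic energy at M06-2X/6-311+G(d,p)//B3LYP-D3(BJ)/def2-SVP in the gas phase. For the second, the step has a barrier that comes to 33.6 kcal/mol above the reactant at its lowest located minimum, in electronic energy at M06-2X/def2-TZVP//B3LYP-D3(BJ)/def2-SVP in the gas phase.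

B: That leaves PBE0-D3(BJ)/def2-SVP and ωB97X-D/def2-TZVP.

A: The first of these two yields a barrier that comes to 37.4 kcal/mol above the reactant at its lowest located minimum, in electronic energy at PBE0-D3(BJ)/def2-SVP//B3LYP-D3(BJ)/def2-SVP in the gas phase. The second yields a barrier that comes to 37.4 kcal/mol above the reactant at its lowest located minimum, in electronic energy at ωB97X-D/def2-TZVP//B3LYP-D3(BJ)/def2-SVP in the gas phase.

B: Now the two ends of the step. What lies between the bicyclic reactant on one side and the ring and the departed two-carbon piece on the other? Take the levels in the same sequence.

A: On the geometry's own level, the step comes with a reaction energy that comes to 6.5 kcal/mol between the separate, relaxed molecules of the two sides, in electronic energy at B3LYP-D3(BJ)/def2-SVP in the gas phase. The single point after it brings a reaction energy that comes to -0.8 kcal/mol between the separate, relaxed molecules of the two sides, in electronic energy at B3LYP/6-31G(d)//B3LYP-D3(BJ)/def2-SVP in the gas phase.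

B: The pair after that?

A: Here the step comes with a reaction energy that comes to 8.5 kcal/mol between the separate, relaxed molecules of the two sides, in electronic energy at M06-2X/6-311+G(d,p)//B3LYP-D3(BJ)/def2-SVP in the gas phase. Its partner brings a reaction energy that comes to 5.9 kcal/mol between the separate, relaxed molecules of the two sides, in electronic energy at M06-2X/def2-TZVP//B3LYP-D3(BJ)/def2-SVP in the gas phase.

B: And the remaining two?

A: One brings a reaction energy that comes to 16.9 kcal/mol between the separate, relaxed molecules of the two sides, in electronic energy at PBE0-D3(BJ)/def2-SVP//B3LYP-D3(BJ)/def2-SVP in the gas phase. The other brings a reaction energy that comes to 7.7 kcal/mol between the separate, relaxed molecules of the two sides, in electronic energy at ωB97X-D/def2-TZVP//B3LYP-D3(BJ)/def2-SVP in the gas phase.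

B: Back to the barrier. How far does each single point stand from the geometry's own level, one at a time?

A: Begin where we began. Set against B3LYP-D3(BJ)/def2-SVP, B3LYP/6-31G(d)//B3LYP-D3(BJ)/def2-SVP raises the barrier, counted from the reactant at its lowest located minimum, by 1.1 kcal/mol; both barriers are in electronic energy in the gas phase.

B: The next pair?

A: Set against B3LYP-D3(BJ)/def2-SVP, M06-2X/6-311+G(d,p)//B3LYP-D3(BJ)/def2-SVP raises the barrier, counted from the reactant at its lowest located minimum, by 3.4 kcal/mol; both barriers are in electronic energy in the gas phase. Set against B3LYP-D3(BJ)/def2-SVP, M06-2X/def2-TZVP//B3LYP-D3(BJ)/def2-SVP raises the barrier, counted from the reactant at its lowest located minimum, by 2.8 kcal/mol; both barriers are in electronic energy in the gas phase.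

B: And the last two?

A: Set against B3LYP-D3(BJ)/def2-SVP, PBE0-D3(BJ)/def2-SVP//B3LYP-D3(BJ)/def2-SVP raises the barrier, counted from the reactant at its lowest located minimum, by 6.6 kcal/mol; both barriers are in electronic energy in the gas phase. Set against B3LYP-D3(BJ)/def2-SVP, ωB97X-D/def2-TZVP//B3LYP-D3(BJ)/def2-SVP raises the barrier, counted from the reactant at its lowest located minimum, by 6.6 kcal/mol; both barriers are in electronic energy in the gas phase.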